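Look at the two bonds that change in `C1CC[S:1]C1.CC(C)[CH2:6][F:5]>>CC(C)[CH2:6][S+:1]1CCCC1.[F-:5]`: S1-C6 forms and C6-F5 breaks. What can you read off the drawing? The sulfide on the left is a ring of five atoms, four carbons and one sulfur. S1 has two carbon neighbours there and no formal charge. C6 is a methylene end, carrying F5 on one side and a branched carbon with two methyl groups on the other. On the right, S1 has three carbon neighbours and a formal positive charge, and F5 stands alone with a formal negative charge. So two neutral molecules go in and two ions come out. As drawn, from left to right, this step is a bimolecular alkylation of a sulfide by an alkyl halide to a sulfonium salt.

Now, what do we mean by "the barrier" of this step? One saddle point can be quoted as several different numbers, all of them correct. Which number belongs to which choice of method? What happens to it when the surrounding medium changes? Where does the path end? One thing has to stand before any energy: the setting, unless another is named: electronic energy, ωB97M-V/def2-TZVP//B3LYP-D3(BJ)/ma-def2-SVP (with p functions on hydrogen), a conductor-like polarizable continuum model of acetonitrile, with a barrier measured from the separated molecules; the geometries were optimised in that medium too.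

So how high is the climb? This saddle point carries a barrier that comes to 34.1 kcal/mol above the separated molecules, in electronic energy at ωB97M-V/def2-TZVP//B3LYP-D3(BJ)/ma-def2-SVP (with p functions on hydrogen) in a conductor-like polarizable continuum model of acetonitrile.

Does that figure belong to the structures alone, or to the method as well? Keep the geometries and swap the method. Level after level on the same structures (the saddle point and the minima on both sides, from B3LYP-D3(BJ)/ma-def2-SVP (with p functions on hydrogen)), the barrier in electronic energy above the separated molecules in a conductor-like polarizable continuum model of acetonitrile reads 25.6 kcal/mol at B3LYP-D3(BJ)/ma-def2-SVP (with p functions on hydrogen), 28.1 kcal/mol at B3LYP-D3(BJ)/def2-TZVP, 34.7 kcal/mol at ωB97X-D/def2-TZVP and 34.1 kcal/mol at ωB97M-V/def2-TZVP.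

Now leave the method alone and turn to the medium. What does the continuum around these same geometries do to the barrier? You have three comparisons to look at. Take the first: the barrier, counted from the separated molecules, falls by 13.2 kcal/mol on the way from the gas phase into a conductor-like polarizable continuum model of dichloromethane, at B3LYP-D3(BJ)/ma-def2-SVP (with p functions on hydrogen), both on the geometries optimised in a conductor-like polarizable continuum model of acetonitrile, in electronic energy. Take the second: the barrier, counted from the separated molecules, falls by 14.8 kcal/mol on the way from the gas phase into a conductor-like polarizable continuum model of acetonitrile, at B3LYP-D3(BJ)/ma-def2-SVP (with p functions on hydrogen), both on the geometries optimised in a conductor-like polarizable continuum model of acetonitrile, in electronic energy. And the third? The barrier, counted from the separated molecules, falls by 15.1 kcal/mol on the way from the gas phase into a conductor-like polarizable continuum model of water, at B3LYP-D3(BJ)/ma-def2-SVP (with p functions on hydrogen), both on the geometries optimised in a conductor-like polarizable continuum model of acetonitrile, in electronic energy.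

Where does the step lead? You have two figures for the other end of the path. The path has a reaction energy of 13.7 kcal/mol between the minima at the two ends of the path, in electronic energy at ωB97M-V/def2-TZVP//B3LYP-D3(BJ)/ma-def2-SVP (with p functions on hydrogen) in a conductor-like polarizable continuum model of acetonitrile. The step has a reaction energy of 8.4 kcal/mol between the minima at the two ends of the path, in electronic energy at B3LYP-D3(BJ)/ma-def2-SVP (with p functions on hydrogen) in a conductor-like polarizable continuum model of acetonitrile.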